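Bonds to sort out in `COC(=O)[C:2]1=[CH:9][C@H:3]2[C@@H]([Se]C)C[C@@H:8]1[O:4][C:1]2=O>>COC(=O)[C:2]1=[CH:8]C[C@H]([Se]C)[CH:3]=[CH:9]1.O=[C:1]=[O:4]`: C3-C1 and C8-O4 break, and every other change lies between atoms already joined on the left. As drawn, from left to right, this step is a retro-Diels-Alder loss of carbon dioxide from the bicyclic adduct of a 2-pyrone and an alkene.

Left side. `COC(=O)[C:2]1=[CH:9][C@@H:3]2[C:1](=O)[O:4][C@H:8]1C[C@@H]2[Se]C` is a bridged lactone with C3 and C8 as its bridgeheads, each holding one hydrogen. Three bridges of two atoms each run between them. One is the alkene: C9 is attached to C3, C2 is attached to C8, C9 carries one hydrogen, and C2 carries the methyl ester group. Another is the lactone: C1, the carbonyl carbon, is attached to C3, and O4 is attached to C8. The third is a saturated pair: a carbon carrying the methylselenyl group, attached to C3, and a methylene, attached to C8.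

Right side. One product, `COC(=O)C1=CC[C@H]([Se]C)C=C1`, is a cyclohexadiene, a six-membered all-carbon ring with two conjugated double bonds. The other, `O=[C:1]=[O:4]`, is carbon dioxide, made of C1, O4 and the old carbonyl oxygen.

Now the bonds between atoms that stay joined. C3-C9 rises to a double bond, and C2-C8 rises to a double bond. C9-C2 drops to a single bond. O4-C1 rises to a double bond, beside the carbonyl that C1 had from the start. In the diene, C8, C2, C9 and C3 run in a row, with the ester group on C2, one of the two inner carbons. C3 and C8 are stereocentres on the left and are alkene carbons on the right; the selenium-bearing carbon is the one stereocentre of the ring product.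

Both levels are run on one set of geometries, from B3LYP-D3(BJ)/def2-SVP; electronic energies in the gas phase are used throughout; a reaction energy is the difference between the separate, relaxed molecules of the two sides. This step's reaction energy reads -6.5 kcal/mol at B3LYP-D3(BJ)/def2-SVP and -4.0 kcal/mol at ωB97M-V/def2-TZVP; that is a shift of +2.5 kcal/mol. Among the 384 steps counted for this class, the median shift is +1.5 kcal/mol, with eight of ten between +0.7 kcal/mol and +2.7 kcal/mol; this step is among those counted and lies inside that span. On a further step of the class, add 1.5 kcal/mol to its reaction energy at B3LYP-D3(BJ)/def2-SVP to estimate the one at ωB97M-V/def2-TZVP, usually to within 1.2 kcal/mol (how far that span reaches from its median); the margin is on the shift between the two levels alone, not on how accurate either level is. For this step the rule yields -6.5 kcal/mol plus 1.5 kcal/mol, that is -5.0 kcal/mol; the calculation at ωB97M-V/def2-TZVP has -4.0 kcal/mol, 1.0 kcal/mol away, inside the margin.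

How often such an estimate holds was counted on some computed cases of the class; for further cases it may hold less often.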